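In `O=[C:8]1[CH:7]=[C:2](c2ccoc2)[CH2:4]1>>O=[C:8]=[CH:7][C:2](c1ccoc1)=[CH2:4]` the bond that has to go is C8-C4, and no new link between two atoms is made. As drawn, from left to right, this step is an electrocyclic ring opening of a cyclobutenone to a vinylketene. The drawn reactant has a four-membered ring. An oxygen is double-bonded to C8, and the furan ring hangs on C2, which is also joined to the methylene carbon C4. Reading the two drawings, C7-C2 drops to a single bond, while C8-C7 and C2-C4 each rise to a double bond.

What has to be known before anything can be said of this step? Does the path stop anywhere along the way? How long is C8-C4 at the saddle point? How far have the neighbouring bonds moved by then? Does either end of the breaking bond take on charge?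

Take the path itself: the path runs in one stage. Now the length. The optimised reactant has a C8-C4 distance of 1.57 Å at the reactant end of the path, and the saddle point has a C8-C4 distance of 2.11 Å at the transition state. A distance needs a second measure beside it. Here bond orders are Wiberg bond orders in the IAO basis and charges are IAO charges, at B3LYP-D3(BJ)/def2-SVP. The breaking bond shows a bond order of 0.44 for C8-C4 at the transition state, and C8-C4 has made 55% of its change in bond order. And the bonds around it? The same structure carries a bond order of 1.35 for C8-C7, a bond order of 1.30 for C2-C4 and a bond order of 1.34 for C7-C2. Where on the path does that put the structure? In the calculation, the transition state is central.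

What of the charges at the two ends of the breaking bond? The starting structure has C8 with a charge of 0.37 e at the reactant end of the path and C4 with a charge of -0.31 e. Next to these stand C8 with a charge of 0.40 e at the transition state and C4 with a charge of -0.39 e.

How high is the climb, and where does it end? For that, what follows is free energy (low modes after Grimme, 1 atm) at PBE0-D3(BJ)/def2-TZVP on geometries from B3LYP-D3(BJ)/def2-SVP in the gas phase, with each barrier counted from the minimum at the reactant end of the path, wherever nothing else is named. Reaching the saddle point takes a 24.7 kcal/mol barrier in free energy (low modes after Grimme, 1 atm) above the minimum at the reactant end of the path at PBE0-D3(BJ)/def2-TZVP//B3LYP-D3(BJ)/def2-SVP in the gas phase. The step closes with a 2.3 kcal/mol reaction energy in free energy (low modes after Grimme, 1 atm) between the minima at the two ends of the path at PBE0-D3(BJ)/def2-TZVP//B3LYP-D3(BJ)/def2-SVP in the gas phase.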